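The bonds to be made stand in the reaction as drawn, `Clc1ccc([CH:5]=[N+:7]=[N-:8])cc1.COC(=O)C[C:3]#[CH:1]>>COC(=O)C[C:3]1=[CH:1][C@@H:5](c2ccc(Cl)cc2)[N:7]=[N:8]1`: C5-C1 and N8-C3 form, and no bond is drawn as broken. As drawn, from left to right, this step is a 1,3-dipolar cycloaddition of a diazo compound to an alkyne. The diazo compound `[N-:8]=[N+:7]=[CH:5]c1ccc(Cl)cc1` has a carbon, C5, that bears one hydrogen and a benzene ring with a chlorine atom para to C5. C5 is doubly bonded to N7, which carries a formal positive charge, and N7 is doubly bonded to the terminal atom N8, which carries a formal negative charge. The alkyne `[CH:1]#[C:3]CC(=O)OC` is a methyl ester whose methylene group links the ester carbonyl carbon to C3. C3 is triply bonded to C1, the terminal alkyne carbon, which bears one hydrogen. The new bond C5-C1 joins the carbon of the diazo unit to the hydrogen-bearing end of the alkyne, and the new bond N8-C3 joins the terminal nitrogen to the alkyne carbon that bears the methylene group. C5-N7 drops to a single bond, and C1-C3 drops to a double bond. In the product `COC(=O)C[C:3]1=[CH:1][C@@H:5](c2ccc(Cl)cc2)[N:7]=[N:8]1`, a five-membered ring holds C3, C1, C5, N7 and N8, and N7 and N8 carry no formal charge. C5 bears hydrogen, the chlorophenyl ring, C1 and N7, four different substituents, and is drawn as a stereocentre with one configuration. The geometries are those optimised in the gas phase, and a solvent model enters by single-point energies on them; the zero of every barrier is the separated molecules; the barriers told here are electronic energies, all at B3LYP-D3(BJ)/def2-SVP. In the gas phase this step's barrier is 9.8 kcal/mol; in a conductor-like polarizable continuum model of toluene it is 11.9 kcal/mol, a shift of +2.1 kcal/mol with the change of medium. With 739 steps of this class counted, the shifts centre on a median of +1.0 kcal/mol, with eight of ten inside +0.1 kcal/mol to +1.7 kcal/mol; this step, itself counted, lies above that span. Should a further step of the class come up, to get the barrier in the conductor-like model of toluene, add 1.0 kcal/mol to the one in the gas phase; the margin on that is 0.9 kcal/mol, the span's greatest distance from the median; the margin speaks of the shift alone and leaves open whether the continuum model is right; the margin of this class is larger than half of its median shift (0.9 kcal/mol against 1.0 kcal/mol): in eight of ten counted steps the barrier shifts the same way, by +0.1 kcal/mol at one end and +1.7 kcal/mol at the other, so the class gives the direction and not the size. On the present step 9.8 kcal/mol plus 1.0 kcal/mol comes out at 10.8 kcal/mol, beside 11.9 kcal/mol computed in the conductor-like model of toluene, and that leaves 1.1 kcal/mol, outside the margin; with nothing added the gap would be 2.1 kcal/mol.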